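Look for the bonds that have to be made and broken in `C[c:1]1[n:2][n:8][n:7](-c2ccc(C#N)cc2)[n:5]1>>C[C:1]#[N+:5][N-:7]c1ccc(C#N)cc1.[N:2]#[N:8]`. What has to break? C1-N2 and N7-N8 break, two ring bonds, and you can see that by comparing the two sides of the arrow. What has to form? Look for a pair of atoms joined on the right and unconnected on the left, and you find none: every link in the products already stands in the reactant. So the step makes no new connection between atoms. What it changes besides the two cuts is how the surviving links are drawn: N8-N2 is a triple bond in the small product, and C1-N5 is a triple bond in the large one.

Now walk round the reactant, `C[c:1]1[n:2][n:8][n:7](-c2ccc(C#N)cc2)[n:5]1`. You have a five-membered ring of one carbon and four nitrogens. C1 is the carbon, and it carries the methyl group. From C1 you pass to N2, from N2 to N8, from N8 to N7, from N7 to N5, and from N5 back to C1. N7 carries a phenyl ring with a cyano group para to the point of attachment.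

Where do the two cuts fall? They fall on either side of the pair N2 and N8, which comes away as `N#N`. What remains of the ring? An open chain remains: the methyl group on C1, then N5, then N7 with its phenyl ring, and that chain is `C[C:1]#[N+:5][N-:7]c1ccc(C#N)cc1`. As drawn, it has a formal positive charge on N5 and a formal negative charge on N7. One ring has become two products.

How high is the pass for this ring opening?

Each number in a solvent rests on single points at the gas-phase geometries, in electronic energy at B3LYP-D3(BJ)/def2-SVP, and is set against the gas phase; the barrier is counted from the minimum at the reactant end of the path; up to 0.5 kcal/mol counts as about the same. The calculation finds a barrier of 36.8 kcal/mol in the gas phase. With the conductor-like model, acetonitrile raises the barrier by 0.4 kcal/mol; toluene raises it by 0.4 kcal/mol: both count as about the same as in the gas phase. With SMD, acetonitrile raises the barrier by 1.3 kcal/mol; toluene raises it by 1.0 kcal/mol. The two continuum models part most for acetonitrile: SMD gives a barrier 0.9 kcal/mol higher than the conductor-like model. Charges are IAO charges. The labelled atoms are the ring atoms of the reactant as drawn, C1, N2, N5, N7 and N8: at them C1-N2 and N7-N8 break, while C1-N5 and N8-N2 are drawn as triple bonds in the products. At the transition state the labelled atoms bear 0.51 e less charge, signs aside, than at the reactant end of the path. In every 100 steps computed alike whose labelled atoms bear over 0.10 e less charge, signs aside, at the transition state, acetonitrile in the conductor-like model lowers the barrier in 31, raises it in 34 and leaves it about the same in 35: this step belongs to the 35 with about the same barrier; in SMD acetonitrile raises this step's barrier.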